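`C[CH:6]=[N+:3]=[N-:1].CS(=O)(=O)[C:4]#[N:2]>>CS(=O)(=O)[C:4]1=[N:2][N:1]=[N:3][C@@H:6]1C`

`[CH2:6]=[N+:3]=[N-:1].CS(=O)(=O)[C:4]#[N:2]>>CS(=O)(=O)[C:4]1=[N:2][N:1]=[N:3][CH2:6]1`

Read from left to right, both reactions drawn here are of one class: each is a 1,3-dipolar cycloaddition of a diazo compound to a cyano group.

Both reactions share one partner, methanesulfonyl cyanide, whose cyano carbon C4 carries the methanesulfonyl group and is triply bonded to N2. The other molecule in each is a diazo compound, a chain of C6, N3 and N1 with a formal positive charge on the central N3 and a formal negative charge on the terminal N1. The methyl member starts from diazoethane, the hydrogen member from diazomethane. In both reactions the two ends of the diazo chain add across the cyano group: C6-C4 forms and N1-N2 forms. No bond breaks outright. C6-N3 drops to a single bond, and C4-N2, triple in the reactant, is a double bond in the product. The one group that is changed stands on C6, an atom that gains a bond: a methyl group in the methyl member, a hydrogen in the hydrogen member, beside one hydrogen that both share. Each product is a neutral five-membered ring of C4, N2, N1, N3 and C6, with the methanesulfonyl group on C4 and double bonds at C4-N2 and N3-N1. In the product of the methyl member C6 is a stereocentre, drawn as one configuration and bearing methyl and hydrogen; in that of the hydrogen member it is a methylene carbon.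

A barrier means, for both members, the height above the separated molecules; electronic energy and the gas phase apply to every barrier here; a gap is called only where it is larger than 1.0 kcal/mol; the energies at both levels rest on the geometries optimised at B3LYP-D3(BJ)/def2-SVP. For the methyl member the barrier at M06-2X/def2-TZVP is 2.0 kcal/mol, for the hydrogen member it is 4.6 kcal/mol, a gap of 2.6 kcal/mol with the methyl member as the lower. At ωB97M-V/def2-TZVP one finds a barrier of 2.1 kcal/mol for the methyl member and of 4.9 kcal/mol for the hydrogen member, a gap of 2.8 kcal/mol with the methyl member as the lower. Between M06-2X/def2-TZVP and ωB97M-V/def2-TZVP the two barriers move by +0.1 kcal/mol (the methyl member) and +0.3 kcal/mol (the hydrogen member); taken as the hydrogen member's barrier less the methyl member's, the gap is +2.6 kcal/mol at M06-2X/def2-TZVP and +2.8 kcal/mol at ωB97M-V/def2-TZVP, a move of 0.2 kcal/mol. Taking the counted pairs of the class together, 47 pairs of 39 reactions, 1.3 kcal/mol is the median size of a barrier's move and 0.4 kcal/mol that of a gap's; eight of ten gaps move by 1.2 kcal/mol or less; counted over the 37 pairs whose gap is called at M06-2X/def2-TZVP: the same order at ωB97M-V/def2-TZVP in 35, the other order in none, too close to call in 2; this pair is one of those counted. As for a further pair of this class, the gap at ωB97M-V/def2-TZVP is usually found within 1.2 kcal/mol of the gap at M06-2X/def2-TZVP; a barrier by itself moves by 1.3 kcal/mol in the median, at least twice as far as a gap (0.4 kcal/mol); how true either level is lies outside these numbers. The gap of this pair moves by 0.2 kcal/mol, which lies within the 1.2 kcal/mol that covers eight cases of ten; the order of the two holds, with the methyl member the lower at M06-2X/def2-TZVP as at ωB97M-V/def2-TZVP.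

How often such an estimate holds was counted on some computed cases of the class; for further cases it may hold less often.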